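The question is which bonds change in the step `C[CH:2]=[C:6]=O.Fc1ccc([CH:7]=[O:8])cc1>>C[C@@H:2]1[C:6](=O)[O:8][C@H:7]1c1ccc(F)cc1` and how high its barrier is.

Two partners stand on the left. In the ketene `C[CH:2]=[C:6]=O`, C2 carries a methyl group and one hydrogen and is joined by a double bond to C6. C6 has two neighbours, C2 and an unlabelled oxygen, and it is double-bonded to both. In the aldehyde `[O:8]=[CH:7]c1ccc(F)cc1`, C7 carries one hydrogen and a fluorophenyl ring and is double-bonded to O8. The fluorine stands para to the ring carbon bonded to C7. Neither partner is drawn with a formal charge.

The product is `C[C@@H:2]1[C:6](=O)[O:8][C@H:7]1c1ccc(F)cc1`. Its ring can be read atom by atom: C2 is bonded to C6, C6 to O8, O8 to C7, and C7 back to C2. That makes a ring of four atoms, three carbons and one oxygen. C6 keeps the unlabelled oxygen as a carbonyl oxygen, so the ring contains an ester group. C2 still carries the methyl group and its hydrogen, and C7 still carries its hydrogen and the fluorophenyl ring. Both C2 and C7 are drawn as stereocentres.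

Setting the two sides against each other gives the bond changes. C2-C7 forms, joining the carbon with the methyl group to the carbon with the fluorophenyl ring. C6-O8 forms, joining the central carbon of the ketene to the aldehyde oxygen. C2-C6 drops to a single bond. C7-O8 drops to a single bond. The double bond from C6 to the unlabelled oxygen remains. Every atom of both partners appears in the product, and no second product is drawn.

The remaining part of the question concerns the saddle point of this step. No structure was relaxed in a solvent: each number there rests on single points at the gas-phase geometries and is set against the gas phase; energies are electronic, at B3LYP-D3(BJ)/def2-SVP, the barrier counted from the complex of the two partners; 0.5 kcal/mol or less counts as about the same. For this step the calculation finds a barrier of 21.5 kcal/mol in the gas phase. In acetonitrile the conductor-like model lowers the barrier by 3.5 kcal/mol and SMD lowers it by 3.7 kcal/mol. In toluene the conductor-like model lowers the barrier by 1.8 kcal/mol and SMD lowers it by 1.8 kcal/mol. In the conductor-like model the barrier comes out 1.7 kcal/mol lower in acetonitrile than in toluene. Charges are IAO charges. The labelled atoms are C2 and C6 of the ketene and C7 and O8 of the aldehyde, and at them C2-C7 and C6-O8 form and C2-C6 and C7-O8 drop to single bonds. At the transition state the labelled atoms bear 0.21 e less charge, signs aside, than at the reactant end of the path. Take 100 steps computed alike whose labelled atoms bear over 0.10 e less charge, signs aside, at the transition state: acetonitrile in the conductor-like model lowers the barrier in 31 of them, leaves it about the same in 36 and raises it in 33; this step is among the 31 with the lower barrier; in SMD acetonitrile lowers this step's barrier.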